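Question: for the rearrangement of `C[C:1](C)([CH:5]=O)/[C:3](N)=[CH:7]/N` to `C[C:1]1(C)[CH:7](N)[C:3]1(N)[CH:5]=O`, follow the changing bonds along the computed path, locate the transition state, and give the barrier.

Two bonds have to be made, and these are C1-C7 and C3-C5. One bond has to be given up, namely C1-C5. The whole change is written as `C[C:1](C)([CH:5]=O)/[C:3](N)=[CH:7]/N>>C[C:1]1(C)[CH:7](N)[C:3]1(N)[CH:5]=O`.

In the reactant, C1 is a quaternary carbon that carries two methyl groups, the aldehyde carbon C5 and the alkene carbon C3. C3 bears an amino group and is doubly bonded to C7, which bears the other amino group. In the product the aldehyde group stands on C3, and C1, C3 and C7 make up a three-membered ring. The aldehyde group thus moves from one carbon to its neighbour while the ring closes. The C3-C7 bond drops to a single bond in the drawn structures. At the saddle point the reacting atoms C1, C5, C3 and C7 form a ring of four atoms.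

Three things are open. Where do the atoms stand, and what is the energy, at the start of the stretch in which the bonds change? Where on this stretch does the transition state come? Is the old bond of C5 given up while the new ones are made, or in some other order?

Two conventions are needed for the answer. As to the energies, unless something else is named, an energy here is an electronic energy at B3LYP-D3(BJ)/def2-SVP in the gas phase, and a barrier is counted from the minimum at the reactant end of the path. As to the electronic descriptors, the charges are IAO charges and the bond orders are of Wiberg's kind, in the IAO basis.

The place to begin is near the reactant end of the stretch, and the thing to look at there is the aldehyde carbon C5 between its old partner and its new one. The calculation finds that at 2% of the stretch of the path in which the bonds change the electronic energy at B3LYP-D3(BJ)/def2-SVP in the gas phase is 37.6 kcal/mol above the minimum at the reactant end of the path, with C1-C7 at 2.37 Å (bond order 0.06), C3-C5 at 2.00 Å (0.26), C1-C5 at 1.47 Å (1.01).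

Next comes the location of the top. On the computed path, the transition state comes at 36% of the stretch of the path in which the bonds change. By the same measure, judged by how far the bond changes have come, the transition state is early.

Beyond the top, the quantities to look at are again the two contacts of C5, and with them the distance across the closing ring. In the optimised path, at 74% of the stretch of the path in which the bonds change the electronic energy at B3LYP-D3(BJ)/def2-SVP in the gas phase is 39.9 kcal/mol above the minimum at the reactant end of the path, with C1-C7 at 1.54 Å (bond order 0.93), C3-C5 at 1.48 Å (1.02), C1-C5 at 1.93 Å (0.43).

The reader can set these two points side by side. The question of sequence has its own answers. For the migrating group, along the path C3-C5 changes before C1-C5. For the ring closure against the departure of C5, along the path C1-C5 lags behind C1-C7. As to the overall course, along the path the bonds change in one stage.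

What remains is the height of the top. The path itself has a barrier of 56.4 kcal/mol in electronic energy above the minimum at the reactant end of the path at B3LYP-D3(BJ)/def2-SVP in the gas phase. A single-point energy on the same geometries yields a barrier of 56.8 kcal/mol in electronic energy above the minimum at the reactant end of the path at ωB97M-V/def2-TZVP//B3LYP-D3(BJ)/def2-SVP in the gas phase.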